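Question: trace the reaction `CCC[CH2:4][OH:1].C[C:7](COC(F)(F)F)=[O:2]>>CCC[CH:4]=[O:1].C[C@H:7](COC(F)(F)F)[OH:2]` along its path from the reactant end to the product end.

The alcohol carbon C4 carries O1, H4, a second hydrogen and a propyl chain, and H1 is bonded to O1. The carbonyl carbon C7 is doubly bonded to O2; it also carries a methyl group and a methylene group whose oxygen bears the trifluoromethyl group. As drawn, from left to right, this step is an uncatalysed transfer of two hydrogens from an alcohol to a carbonyl group.

Reading the right side against the left, H4 passes from C4 to C7, from carbon to carbon, and H1 passes from O1 to O2, from oxygen to oxygen. H4-C4 and O1-H1 break; H4-C7 and H1-O2 form. C4-O1 rises to a double bond, and C7-O2 drops to a single bond. The alcohol ends as `CCC[CH:4]=[O:1]`, where C4 keeps its propyl chain. The carbonyl compound ends as `C[C@@H:7]([OH:2])COC(F)(F)F`, where C7 bears the former H4, O2, the methyl group and the methylene group, and the former H1 is bonded to O2. The drawing leaves open how high the path climbs, where its highest point lies, and how the four bonds move relative to each other.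

For the path, unless the sentence names something else, read every energy as electronic energy at B3LYP-D3(BJ)/def2-SVP in the gas phase and every barrier as measured from the complex of the two partners. Bond orders are Wiberg bond orders in the IAO basis.

Take H4 and H1 and their distances to C7 and O2: once 5% of the stretch of the path in which the bonds change lies behind, the electronic energy at B3LYP-D3(BJ)/def2-SVP in the gas phase has come to 8.8 kcal/mol above the complex of the two partners; H4-C7 measures 1.93 Å (bond order 0.05), H1-O2 measures 1.66 Å (0.10), H4-C4 measures 1.11 Å (0.89), O1-H1 measures 0.97 Å (0.77).

Where does the transition state lie? The transition state lies at 47% of the stretch of the path in which the bonds change. The calculation arrives at a barrier that comes to 28.0 kcal/mol in electronic energy above the complex of the two partners at B3LYP-D3(BJ)/def2-SVP in the gas phase. Beside it stands a barrier that comes to 33.4 kcal/mol in electronic energy above the complex of the two partners at ωB97M-V/def2-TZVP//B3LYP-D3(BJ)/def2-SVP in the gas phase.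

How far have the four forming and breaking bonds come at that saddle point? The four forming and breaking bonds have made 49% of their change in bond order at the transition state, on average: by that measure (under 40% early, over 60% late) it is central; where it lies on the way, in per cent of the stretch, is another measure. Bond by bond, H4-C7, H1-O2, H4-C4 and O1-H1 are about equally far along at the transition state.

Do H4-C7 and H1-O2 change together or one after the other, and how do H4-C4 and O1-H1 behave? Along the path H4-C7 and H1-O2 change together, and along the path H4-C4 and O1-H1 change together.

Then take H4 and H1 again, with the same four distances: once 95% of the stretch of the path in which the bonds change lies behind, the electronic energy at B3LYP-D3(BJ)/def2-SVP in the gas phase has come to 8.3 kcal/mol above the complex of the two partners; H4-C7 measures 1.10 Å (bond order 0.87), H1-O2 measures 0.98 Å (0.78), H4-C4 measures 1.87 Å (0.06), O1-H1 measures 1.71 Å (0.09).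

At 95% of that stretch the path is not yet at its end: the energy there lies 9.3 kcal/mol above the minimum at the product end of the path. For the whole step there is a reaction energy that comes to -1.0 kcal/mol in electronic energy between the minima at the two ends of the path at B3LYP-D3(BJ)/def2-SVP in the gas phase.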